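What the forecaster could see in this case were the structures, the bonds that change, the level, the medium and the question put to it; what it could not see was any number of the calculation. The step under discussion is drawn as `FC(F)[CH2:9][OH:1].Fc1ccccc1[N:8]=[CH2:6]>>FC(F)[CH:9]=[O:1].Fc1ccccc1[NH:8][CH3:6]`. The step drawn here, read from left to right, is an uncatalysed transfer of two hydrogens from an alcohol to an imine. Partner A is `[OH:1][CH2:9]C(F)F`, which bears O1, C9, H1 and H9, and partner B is `[CH2:6]=[N:8]c1ccccc1F`, which bears C6 and N8.

The drawing settles the connectivity. C9 carries the oxygen O1, the hydrogen H9 and a difluoromethyl group, and H1 sits on O1. On the other side, C6 is a methylene end doubly bonded to N8, and N8 carries an ortho-fluorophenyl ring. Two bonds break, H9-C9 and O1-H1, and two form, H9-C6 and H1-N8. C9-O1 rises to a double bond and C6-N8 drops to a single bond. The products as drawn are `O=CC(F)F` and `CNc1ccccc1F`.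

From these structures the forecaster reasoned that H1 would move as a proton to N8, while H9 would move as a hydride to C6. It reasoned that the difluoromethyl group on C9 would make H9 a reluctant leaving group and would push the barrier up. It thought that the ortho-fluorophenyl ring would make N8 a little less willing to accept H1. It argued that an uncatalysed double transfer would carry a barrier of its own, and that the fluorinated group would add to it. For the geometry the forecaster assumed that the hydride motion would be the more demanding one and would run ahead of the proton. It expected H9-C9 to be stretched strongly, while O1-H1 should be elongated only moderately. It judged the reaction to be close to balanced in energy, so the transition state should sit near the middle of the path.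

How high, then, is the climb? Unless the sentence names something else, read every energy as electronic energy at ωB97M-V/def2-TZVP on geometries from B3LYP-D3(BJ)/def2-SVP in the gas phase and every barrier as measured from the complex of the two partners. The computed profile offers two figures. The first is a barrier that comes to 15.6 kcal/mol above the separated molecules, in electronic energy at B3LYP-D3(BJ)/def2-SVP in the gas phase. The second is a barrier that comes to 35.3 kcal/mol above the complex of the two partners, in electronic energy at ωB97M-V/def2-TZVP//B3LYP-D3(BJ)/def2-SVP in the gas phase. The blind forecast of 35.0 kcal/mol for the barrier in electronic energy above the complex of the two partners at ωB97M-V/def2-TZVP//B3LYP-D3(BJ)/def2-SVP in the gas phase turned out 0.3 kcal/mol too low, which counts as a hit. The two ends of the path are separated by a 3.4 kcal/mol reaction energy between the minima at the two ends of the path, in electronic energy at ωB97M-V/def2-TZVP//B3LYP-D3(BJ)/def2-SVP in the gas phase.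

On the energy of deforming each molecule, the electronic distortion energy of partner B at B3LYP-D3(BJ)/def2-SVP in the gas phase, 7.1 kcal/mol, is smaller than that of partner A, 68.0 kcal/mol. Against this stands an electronic interaction energy of -59.4 kcal/mol between the two distorted partners at the transition state at B3LYP-D3(BJ)/def2-SVP in the gas phase.

The structure at the top of the path has a single imaginary frequency of 929i cm-1, and along the path the bonds change in one stage. Within that mode, O1-H1 makes up 36% of the stretching of the four forming and breaking bonds in the imaginary mode, and H9-C6 makes up 30% of the stretching of the four forming and breaking bonds in the imaginary mode. Of the remainder, H9-C9 makes up 20% of the stretching of the four forming and breaking bonds in the imaginary mode, and H1-N8 makes up 13% of the stretching of the four forming and breaking bonds in the imaginary mode.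

For the bond to C6, the optimised structure shows H9-C6 at 1.54 Å at the transition state, with H9-C6 at 1.11 Å at the product end of the path. For the bond to N8, it has H1-N8 at 1.12 Å at the transition state, with H1-N8 at 1.01 Å at the product end of the path. The departing hydrogen H9 comes with H9-C9 at 1.11 Å at the reactant end of the path and H9-C9 at 1.26 Å at the transition state. The forecast of 1.35 Å for H9-C9 turned out 0.09 Å too long, which counts as a hit. The remaining breaking bond comes with O1-H1 at 0.99 Å at the reactant end of the path and O1-H1 at 1.41 Å at the transition state. The forecast of 1.15 Å for O1-H1 turned out 0.26 Å too short.

How far have the bonds come? By bond order is meant the Wiberg bond order in the IAO basis, by charge the IAO charge, at B3LYP-D3(BJ)/def2-SVP. Among the breaking bonds, the bond order of O1-H1 at the transition state, 0.25, is smaller than that of H9-C9, 0.60, and among the forming bonds, the bond order of H9-C6 at the transition state, 0.32, is smaller than that of H1-N8, 0.63. The bonds between the heavy atoms carry a bond order of 1.30 for C9-O1 at the transition state and a bond order of 1.42 for C6-N8. Between the two molecules, partner A has taken up 0.06 e of charge at the transition state, and partner B has given up 0.06 e of charge at the transition state. On the breaking side, H9-C9 has covered 36% of the way to its product bond order at the transition state, and O1-H1 has covered 67% of the way to its product bond order. On the forming side, H9-C6 has covered 34% of the way to its product bond order, and H1-N8 has covered 66% of the way to its product bond order. The forecast that the hydride would run ahead of the proton does not hold: it is the proton that leads. The four forming and breaking bonds have made 51% of their change in bond order on average. The blind forecast that the transition state would be central holds: the transition state is central.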